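`c1ccc(O[C:7]#[C:9][CH2:4][O:8][CH:2]=[CH2:1])cc1`

C1-C7 has to be made and O8-C4 has to be broken to get across this reaction: `c1ccc(O[C:7]#[C:9][CH2:4][O:8][CH:2]=[CH2:1])cc1>>c1ccc(O[C:7]([CH2:1][CH:2]=[O:8])=[C:9]=[CH2:4])cc1`. As drawn, from left to right, this step is a propargyl Claisen-type [3,3]-sigmatropic rearrangement to an allene.

The reactant is an ether with two different carbon arms on O8. One arm is a vinyl group: C2 bears one hydrogen and is double-bonded to C1, a terminal methylene carbon. The other arm is a propargyl unit: C4 is a methylene carbon bonded to O8 and to C9, and C9 is triple-bonded to C7. C7 bears a phenoxy group, and C9 carries no substituent beyond C4 and C7. The chain of reacting atoms runs C1, C2, O8, C4, C9, C7, with a carbon at each end and O8 in its interior. At the saddle point the reacting atoms form a ring of six atoms.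

Besides the new C1-C7 bond and the loss of O8-C4, four bonds change order. C2-O8 rises to a double bond. C1-C2 drops to a single bond. C4-C9 rises to a double bond. C9-C7, triple in the reactant, drops to a double bond.

The product carries an aldehyde: C2 bears one hydrogen and the double bond to O8, and C1 is a methylene link between C2 and C7. The new allene runs C4, C9, C7, with C4 a terminal methylene carbon and C7 bearing the phenoxy group and the side chain through C1.

Geometries from B3LYP-D3(BJ)/def2-SVP; on them electronic energies in the gas phase, barriers from the reactant at its lowest located minimum. This step's barrier reads 31.1 kcal/mol at M06-2X/def2-TZVP and 28.8 kcal/mol at ωB97M-V/def2-TZVP, a move by -2.3 kcal/mol. Eight of ten of the 112 steps of its class computed alike show a move between -1.8 kcal/mol and -0.9 kcal/mol, with a median of -1.2 kcal/mol: this step lies under the lower end of that span. A next step of this class computed alike: its barrier at M06-2X/def2-TZVP plus the class's median, give or take 0.6 kcal/mol, is what to expect at ωB97M-V/def2-TZVP: it held in eight of ten or more of these steps. Held against this step: the sum, 29.9 kcal/mol, lies 1.1 kcal/mol from the barrier at ωB97M-V/def2-TZVP, 28.8 kcal/mol: outside the allowance.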